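Look first at what is drawn, before any number. You have the azide `C=CC[N:8]=[N+:6]=[N-:7]`. N8 carries the allyl group, N6 sits in the middle, and N7 at the far end carries nothing. Its partner is the alkyne `COC(=O)C[C:5]#[CH:9]`. C9 carries one hydrogen, while C5 carries a methylene group, and that methylene carries the ester group.

What can these two do? Each end of the azide must bond to one carbon of the triple bond, and there are two ways to pair them. Here is one, as a reaction: `C=CC[N:8]=[N+:6]=[N-:7].COC(=O)C[C:5]#[CH:9]>>C=CC[n:8]1[n:6][n:7][cH:9][c:5]1CC(=O)OC`. N8-C5 forms and N7-C9 forms. Its product is `C=CC[n:8]1[n:6][n:7][cH:9][c:5]1CC(=O)OC`, and the path goes by the name substituted carbon at substituted nitrogen. In the other pairing, N8-C9 forms and N7-C5 forms. Its product is `C=CCn1cc(CC(=O)OC)nn1`, and that path goes by the name substituted carbon at terminal nitrogen. Each product holds a ring of five atoms.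

What would you expect from the structures alone? The forecaster reasoned that the methylene would insulate C5 from the ester group. It expected that the pull of the ester group on the triple bond would be weak. The forecaster thought that two substituted centres would meet at one forming bond on the substituted carbon at substituted nitrogen path. It reasoned that the side chains would crowd nothing on the other path. The forecaster mistook N7 for the more nucleophilic end, which in an azide is the substituted nitrogen, here N8, and thought that C5 would be slightly the more electrophilic carbon. The forecaster judged that neither effect would be strong. The forecaster expected that the substituted carbon at terminal nitrogen path would have the lower barrier.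

Now for the energies: unless something else is named, barriers are counted from the separated molecules and given in electronic energy, in the gas phase, at ωB97M-V/def2-TZVP//B3LYP-D3(BJ)/def2-SVP. The blind forecast that the substituted carbon at terminal nitrogen path would have the lower barrier does not hold: the barrier in electronic energy above the separated molecules at ωB97M-V/def2-TZVP//B3LYP-D3(BJ)/def2-SVP in the gas phase on the substituted carbon at terminal nitrogen path, 19.4 kcal/mol, is higher than that on the substituted carbon at substituted nitrogen path, 16.5 kcal/mol. On the size of the gap, the blind forecast of 1.5 kcal/mol for the gap by which the substituted carbon at terminal nitrogen path would lie below the other, both barriers taken in electronic energy above the separated molecules at ωB97M-V/def2-TZVP//B3LYP-D3(BJ)/def2-SVP in the gas phase, came out 4.4 kcal/mol too large.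

What do the two saddle points look like? Keep one convention in mind as you read them: the bond orders are of Wiberg's kind, in the IAO basis, at B3LYP-D3(BJ)/def2-SVP. The optimised structure of one path shows 2.24 Å for N8-C5 and 2.11 Å for N7-C9 at the transition state of the substituted carbon at substituted nitrogen path. N8-C5 has made 20% of its change in bond order, and N7-C9 has made 24% of its change in bond order. At the transition state of the substituted carbon at substituted nitrogen path, N7-C9 and N8-C5 are about equally far along.

Turn now to the other path, whose saddle point has 2.18 Å for N8-C9 and 2.21 Å for N7-C5 at the transition state of the substituted carbon at terminal nitrogen path. N8-C9 has made 22% of its change in bond order, and N7-C5 has made 21% of its change in bond order. N8-C9 and N7-C5 are about equally far along at the transition state of the substituted carbon at terminal nitrogen path. Where do the two saddle points stand along their paths? The transition state is early in both paths.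

Set the two paths side by side. The substituted carbon at substituted nitrogen path is favoured over the substituted carbon at terminal nitrogen path, of the paths computed. In the calculation, the barrier in electronic energy above the separated molecules at ωB97M-V/def2-TZVP//B3LYP-D3(BJ)/def2-SVP in the gas phase of the substituted carbon at terminal nitrogen path lies 2.9 kcal/mol above that of the substituted carbon at substituted nitrogen path.

And the two products? The reaction energy in electronic energy between the separate, relaxed molecules of the two sides at ωB97M-V/def2-TZVP//B3LYP-D3(BJ)/def2-SVP in the gas phase on the substituted carbon at substituted nitrogen path, -77.7 kcal/mol, and that on the substituted carbon at terminal nitrogen path, -78.0 kcal/mol, are about the same.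

Finally, hold a second pair of barriers beside the pair you have seen: the barrier in electronic energy above the separated molecules at B3LYP-D3(BJ)/def2-SVP in the gas phase on the substituted carbon at substituted nitrogen path, 9.3 kcal/mol, is lower than that on the substituted carbon at terminal nitrogen path, 13.5 kcal/mol.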